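`C[C+]([CH:8]=[CH2:2])[C:1](C(C)(C)C)=[CH2:3]`

A tert-butyl group sits on C1, and a methyl group sits on the neighbouring carbon, which carries the positive charge, in the step `C[C+]([CH:8]=[CH2:2])[C:1](C(C)(C)C)=[CH2:3]>>CC1=[C:1](C(C)(C)C)[CH2:3][CH2:2][CH+:8]1`. As drawn, from left to right, this step is a 4 pi electrocyclic ring closure of a pentadienyl cation. The reactant is an open chain of five carbons, read in the order C2, C8, the charged carbon, C1, C3. The charged carbon bears no hydrogen: it is bonded to its methyl group, to C8 and to C1. C8 carries one hydrogen and a double bond to C2, a methylene end with two hydrogens. C1 carries no hydrogen: it bears the tert-butyl group and a double bond to C3, the other methylene end. A double bond therefore stands on each side of the charged carbon. Both ends of the chain, C2 and C3, bear hydrogens alone, and the two groups that are not hydrogen stand on inner carbons of the chain. Three bonds change between the labelled atoms. C2-C3 forms and joins the two methylene ends, so the chain closes. C2-C8 drops to a single bond, and C1-C3 drops to a single bond. The product `CC1=[C:1](C(C)(C)C)[CH2:3][CH2:2][CH+:8]1` has a five-membered carbon ring, made up of C1, C3, C2, C8 and the carbon with the methyl group. C2 and C3 are now ring methylene groups. A new double bond joins C1 to the methyl-bearing carbon, and the positive charge stands on C8, which bears one hydrogen. Counted from the reactant at its lowest located minimum: electronic energies, gas phase, geometries from B3LYP-D3(BJ)/def2-SVP throughout. From B3LYP-D3(BJ)/def2-SVP to B3LYP-D3(BJ)/def2-TZVP this step's barrier goes from 4.6 kcal/mol to 4.6 kcal/mol: by 0.0 kcal/mol. That move has a median of 0.0 kcal/mol in its class (188 steps computed alike) and runs from -0.8 kcal/mol to +0.4 kcal/mol in eight of ten: this step lies inside that span. A small median move, 0.0 kcal/mol: what counts on a next step of this class computed alike is the allowance, 0.8 kcal/mol around the barrier at B3LYP-D3(BJ)/def2-SVP with the median added: it held in eight of ten or more of these steps. For this step the sum is 4.6 kcal/mol and the barrier at B3LYP-D3(BJ)/def2-TZVP 4.6 kcal/mol: 0.0 kcal/mol apart, within the allowance; with nothing added the two barriers lie 0.0 kcal/mol apart; this step is one of the 188 steps counted.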